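`[CH3:7][OH:3].CC(C)[N:4]=[CH2:8]>>[CH2:7]=[O:3].CC(C)[NH:4][CH3:8]`

`[CH3:7][OH:3].Fc1ccccc1[N:4]=[CH2:8]>>[CH2:7]=[O:3].Fc1ccccc1[NH:4][CH3:8]`

Read from left to right, both reactions drawn here are of one class: each is an uncatalysed transfer of two hydrogens from an alcohol to an imine.

The single change between the two structures is the group on N4: an isopropyl group in the isopropyl member, a 2-fluorophenyl group in the 2-fluorophenyl member. The isopropyl group is bound through its central carbon, which carries two methyl groups. The 2-fluorophenyl group is a ring of six carbons, bound through one ring carbon, with fluorine on the neighbouring ring carbon. In both members the alcohol is methanol, with H7 on C7 and H3 on O3. The imine in each has a double bond between N4 and the methylene carbon C8. The changed group stands directly on N4, an atom of the new H3-N4 bond. In both reactions H7 is transferred from C7 to C8 and H3 from O3 to N4: H7-C8 and H3-N4 form, while H7-C7 and O3-H3 break. C7-O3 rises to a double bond, and C8-N4 drops to a single bond. One product of each reaction is formaldehyde. The other is a secondary amine in which N4 bears the former H3, the methyl group built on C8, and the changed group.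

For either member a barrier is the height above the separated molecules; no lower barrier is named where the two lie within 1.0 kcal/mol; the level B3LYP-D3(BJ)/def2-SVP and the gas phase apply to every barrier here; no structure is optimised anew for the other kind of energy: geometries and harmonic frequencies are those of B3LYP-D3(BJ)/def2-SVP; a free energy here means 298.15 K and an ideal gas at 1 atm for every molecule; two freely moving molecules have become one body at the saddle point, which trades translation and rotation for vibration, and the free energy counts this trade where the electronic energy does not.

In electronic energy the barrier is 18.3 kcal/mol for the isopropyl member and 16.8 kcal/mol for the 2-fluorophenyl member, a gap of 1.5 kcal/mol with the 2-fluorophenyl member as the lower.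

The isopropyl member's barrier stands at 29.1 kcal/mol and the 2-fluorophenyl member's at 27.3 kcal/mol in free energy; the 2-fluorophenyl member's is the lower by 1.8 kcal/mol.

With the change of the kind of energy the isopropyl member's barrier moves by +10.8 kcal/mol and the 2-fluorophenyl member's by +10.5 kcal/mol; the 2-fluorophenyl member's barrier less the isopropyl member's makes a gap of -1.5 kcal/mol before the change and of -1.8 kcal/mol after, a move of 0.3 kcal/mol.

Across 192 counted pairs of 189 reactions in this class, a single barrier moves by a median of 10.4 kcal/mol, the gap of a pair by a median of 0.4 kcal/mol, signs left aside; eight of ten gaps stay within 1.0 kcal/mol; where the gap is called in electronic energy, in 103 pairs, the order holds in free energy in 88, turns in none and is too close to call in 15; this pair is one of those counted.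

As for a further pair of this class, the estimate of the gap in free energy is the gap in electronic energy, to within 1.0 kcal/mol in eight cases of ten; the barriers themselves move at least twice as far: 10.4 kcal/mol in the median against 0.4 kcal/mol; these numbers are on the change of the kind of energy alone, not on how true the harmonic treatment is.

For this pair the gap's move is 0.3 kcal/mol: within the 1.0 kcal/mol that covers eight cases of ten; the order of the two holds, with the 2-fluorophenyl member the lower in electronic energy as in free energy.

How often such an estimate holds was counted on some computed cases of the class; for further cases it may hold less often.

The electronic barriers are better taken from ωB97M-V/def2-TZVP, which on the same geometries gives 30.1 kcal/mol for the isopropyl member and 28.1 kcal/mol for the 2-fluorophenyl member.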